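`C/[CH:5]=[CH:2]/[CH2:3][O:4]/[CH:6]=[CH:8]\CO`

Six atoms carry every change in this step: C5, C2, C3, O4, C6 and C8. In the reactant `C/[CH:5]=[CH:2]/[CH2:3][O:4]/[CH:6]=[CH:8]\CO` they stand as an open chain, with C5 and C8 as its unjoined ends. At the saddle point the reacting atoms form a ring of six atoms, a chair.

What happens around that ring? C8-C5 forms and O4-C3 breaks. C6-O4 rises to a double bond, and C3-C2 rises to a double bond. C8-C6 drops to a single bond, and C2-C5 drops to a single bond. The product is the aldehyde `C[C@@H:5]([CH:2]=[CH2:3])[C@H:8](CO)[CH:6]=[O:4]`, in which C5 bears a methyl group and C8 a hydroxymethyl group.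

Where do the geometries come from? The saddle point and the minima on both sides were optimised at B3LYP-D3(BJ)/def2-SVP, and every other level is a single point on those structures.

How are the energies counted? By this convention: what follows is electronic energy at B3LYP-D3(BJ)/def2-SVP in the gas phase wherever nothing else is named, with each barrier counted from the reactant at its lowest located minimum.

How high is the barrier at the geometry's own level, and what does each of the other levels give for it? Across the six levels, the barrier in electronic energy above the reactant at its lowest located minimum in the gas phase, always with the saddle point and the minima on both sides as optimised at B3LYP-D3(BJ)/def2-SVP, comes to 22.5 kcal/mol at B3LYP-D3(BJ)/def2-SVP, 27.4 kcal/mol at B3LYP/def2-SVP, 21.4 kcal/mol at B3LYP-D3(BJ)/6-31G(d), 28.4 kcal/mol at ωB97X-D/6-311+G(d,p), 29.9 kcal/mol at ωB97X-D/def2-SVP and 29.3 kcal/mol at ωB97X-D/def2-TZVP.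

What does the step release? The geometry's own level yields a reaction energy in electronic energy between the separate, relaxed molecules of the two sides at B3LYP-D3(BJ)/def2-SVP in the gas phase that comes to -16.9 kcal/mol. The calculation finds a reaction energy in electronic energy between the separate, relaxed molecules of the two sides at B3LYP/def2-SVP//B3LYP-D3(BJ)/def2-SVP in the gas phase that comes to -13.9 kcal/mol. With the other basis set there is a reaction energy in electronic energy between the separate, relaxed molecules of the two sides at B3LYP-D3(BJ)/6-31G(d)//B3LYP-D3(BJ)/def2-SVP in the gas phase that comes to -17.3 kcal/mol. Next stands a reaction energy in electronic energy between the separate, relaxed molecules of the two sides at ωB97X-D/6-311+G(d,p)//B3LYP-D3(BJ)/def2-SVP in the gas phase that comes to -19.8 kcal/mol. Then comes a reaction energy in electronic energy between the separate, relaxed molecules of the two sides at ωB97X-D/def2-SVP//B3LYP-D3(BJ)/def2-SVP in the gas phase that comes to -19.1 kcal/mol. The sixth value is a reaction energy in electronic energy between the separate, relaxed molecules of the two sides at ωB97X-D/def2-TZVP//B3LYP-D3(BJ)/def2-SVP in the gas phase that comes to -18.5 kcal/mol.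

How far does each barrier stand from that of the geometry's own level? In electronic energy in the gas phase, the change from B3LYP-D3(BJ)/def2-SVP to B3LYP/def2-SVP//B3LYP-D3(BJ)/def2-SVP raises the barrier, counted from the reactant at its lowest located minimum, by 4.9 kcal/mol. In electronic energy in the gas phase, the change from B3LYP-D3(BJ)/def2-SVP to B3LYP-D3(BJ)/6-31G(d)//B3LYP-D3(BJ)/def2-SVP lowers the barrier, counted from the reactant at its lowest located minimum, by 1.1 kcal/mol. In electronic energy in the gas phase, the change from B3LYP-D3(BJ)/def2-SVP to ωB97X-D/6-311+G(d,p)//B3LYP-D3(BJ)/def2-SVP raises the barrier, counted from the reactant at its lowest located minimum, by 5.9 kcal/mol. In electronic energy in the gas phase, the change from B3LYP-D3(BJ)/def2-SVP to ωB97X-D/def2-SVP//B3LYP-D3(BJ)/def2-SVP raises the barrier, counted from the reactant at its lowest located minimum, by 7.4 kcal/mol. In electronic energy in the gas phase, the change from B3LYP-D3(BJ)/def2-SVP to ωB97X-D/def2-TZVP//B3LYP-D3(BJ)/def2-SVP raises the barrier, counted from the reactant at its lowest located minimum, by 6.8 kcal/mol.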